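Which bonds have to be made and broken in `C[C:1](=[C:6]=N)[NH2:4].[H]/[N:3]=[CH:5]\C>>[H]/N=[C:6](/[C:1](C)=[N:4]/[H])[CH:5](C)[NH2:3]`, and how far does the barrier of this step depend on the calculation behind it?

C6-C5 and N3-H4 have to be made, and N4-H4 has to be broken. In this step, as in every member of its class, a carbon-carbon bond forms, a hydrogen-nitrogen bond forms, a hydrogen-nitrogen bond breaks, a carbon-nitrogen single bond becomes a double bond, a carbon-carbon double bond becomes a single bond and a carbon-nitrogen double bond becomes a single bond; the members are steps that start from two molecules, all from a public data set and recomputed here. Of a structure only the changing bonds, and which of them have an atom in common, decide on membership; 10 non-hydrogen atoms is the largest member's size.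

One molecule, `C[C:1]([NH2:4])=[C:6]=N`, is a ketenimine: C1 is doubly bonded to C6, and C6 is doubly bonded to a nitrogen carrying one hydrogen. C1 also bears a methyl group and the amino nitrogen N4, and H4 is one of the two hydrogens on N4. The other molecule, `[H]/[N:3]=[CH:5]\C`, is an imine: C5 is doubly bonded to N3, C5 bears a methyl group and one hydrogen, and N3 bears one hydrogen. C6 and C5 start in different molecules, so C6-C5 joins the two, and H4 ends on the other molecule from the one it started on. C1-C6 drops to a single bond, C1-N4 rises to a double bond and C5-N3 drops to a single bond. At the saddle point the reacting atoms C1, C6, C5, N3, H4 and N4 form a ring of six atoms. The product, `[H]/[N:4]=[C:1](C)/[C:6](=N/[H])[CH:5](C)[NH2:3]`, has an imine nitrogen N4 with one hydrogen on C1, and an amino group on C5 whose nitrogen N3 carries the former H4 and one further hydrogen.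

Both barriers are electronic energies in the gas phase, counted from the separated molecules, on geometries from B3LYP-D3(BJ)/def2-SVP. At M06-2X/def2-TZVP this step's barrier is 18.0 kcal/mol, at ωB97M-V/def2-TZVP 18.1 kcal/mol: a move by +0.1 kcal/mol. Eight of ten of the 34 steps of its class computed alike show a move between 0.0 kcal/mol and +1.7 kcal/mol, with a median of +1.0 kcal/mol: this step lies inside that span. The barrier at ωB97M-V/def2-TZVP of a next step computed alike is estimated by its barrier at M06-2X/def2-TZVP with the class's median added, give or take 1.0 kcal/mol: it held in eight of ten or more of these steps. Left as it stands, this step's 18.0 kcal/mol at M06-2X/def2-TZVP lies 0.1 kcal/mol from its barrier at ωB97M-V/def2-TZVP; adding the median gives 19.0 kcal/mol and leaves 0.9 kcal/mol: within the allowance; on this step the median added makes the miss larger, not smaller. This step is one of the 34 steps counted.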